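`FC(F)c1ccc([C:2]#[N+:7][S-:3])cc1.Cl[C:4]#[CH:6]`

Notes to self on one saddle point and the several numbers that can be quoted for it. C2 carries an aryl ring with a difluoromethyl group in the para position, C2 is joined to N7, and N7 is joined to S3 at the end of the chain, with the formal plus on N7 and the formal minus on S3. In the other partner, C4 carries the chlorine and C6 carries the hydrogen. The reaction as drawn: `FC(F)c1ccc([C:2]#[N+:7][S-:3])cc1.Cl[C:4]#[CH:6]>>FC(F)c1ccc(-[c:2]2[n:7][s:3][c:4](Cl)[cH:6]2)cc1`. Two bonds must form, C2-C6 and S3-C4. In the product the aryl ring stays on C2 and the chlorine stays on C4, which is now bonded to S3. The product `FC(F)c1ccc(-c2cc(Cl)sn2)cc1` holds a five-membered ring.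

As drawn, from left to right, this step is a 1,3-dipolar cycloaddition of a nitrile sulfide to an alkyne.

How high is the barrier of this step? From which point is it counted? What happens to the number when the level of theory changes on the same geometries, and what happens when a continuum solvent comes in? Energies are given in electronic energy at ωB97M-V/def2-TZVP//B3LYP-D3(BJ)/def2-SVP in the gas phase, unless something else is named, and a barrier is counted from the separated molecules. On that convention the calculation gives a 12.2 kcal/mol barrier in electronic energy above the separated molecules at ωB97M-V/def2-TZVP//B3LYP-D3(BJ)/def2-SVP in the gas phase.

That is one possible starting point. The two partners also form a complex at the reactant end of the path, and this minimum is a starting point of its own. The same saddle point carries a 16.6 kcal/mol barrier in electronic energy above the complex of the two partners at ωB97M-V/def2-TZVP//B3LYP-D3(BJ)/def2-SVP in the gas phase. The distance between the two zeros can also be stated at the level used for the geometries. Counted from the complex of the two partners the barrier in electronic energy at B3LYP-D3(BJ)/def2-SVP in the gas phase is 6.6 kcal/mol higher than counted from the separated molecules. Keep basis-set superposition in mind: with a double-zeta basis, partners that sit close use each other's basis functions, so the complex and the saddle point both come out a few kcal/mol too low relative to the separated molecules.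

Now the level of theory, with the structures held fixed. Side by side, the barrier in electronic energy above the separated molecules in the gas phase, always with the saddle point and the minima on both sides as optimised at B3LYP-D3(BJ)/def2-SVP, comes to 8.5 kcal/mol at B3LYP-D3(BJ)/def2-SVP, 8.3 kcal/mol at B3LYP-D3(BJ)/6-31G(d), 12.8 kcal/mol at M06-2X/6-311+G(d,p), 8.1 kcal/mol at PBE0-D3(BJ)/def2-SVP and 12.2 kcal/mol at ωB97M-V/def2-TZVP. Each level also has its shift against the level of the geometries. For a change of basis set alone, going from B3LYP-D3(BJ)/def2-SVP to B3LYP-D3(BJ)/6-31G(d)//B3LYP-D3(BJ)/def2-SVP, in electronic energy in the gas phase, moves the barrier, counted from the separated molecules, by 0.2 kcal/mol, which counts as about the same. For a change of functional alone, going from B3LYP-D3(BJ)/def2-SVP to PBE0-D3(BJ)/def2-SVP//B3LYP-D3(BJ)/def2-SVP, in electronic energy in the gas phase, moves the barrier, counted from the separated molecules, by 0.4 kcal/mol, which counts as about the same. For a change of both, going from B3LYP-D3(BJ)/def2-SVP to M06-2X/6-311+G(d,p)//B3LYP-D3(BJ)/def2-SVP, in electronic energy in the gas phase, raises the barrier, counted from the separated molecules, by 4.3 kcal/mol.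

Last, the continuum solvents, with two models for each of two solvents. For the first solvent, going from the gas phase to a conductor-like polarizable continuum model of toluene at B3LYP-D3(BJ)/def2-SVP, in electronic energy, raises the barrier, counted from the separated molecules, by 1.1 kcal/mol, and going from the gas phase to the SMD (solvation model based on density) continuum model of toluene at B3LYP-D3(BJ)/def2-SVP, in electronic energy, raises the barrier, counted from the separated molecules, by 1.3 kcal/mol. For the second, going from the gas phase to a conductor-like polarizable continuum model of acetonitrile at B3LYP-D3(BJ)/def2-SVP, in electronic energy, raises the barrier, counted from the separated molecules, by 2.0 kcal/mol, and going from the gas phase to the SMD (solvation model based on density) continuum model of acetonitrile at B3LYP-D3(BJ)/def2-SVP, in electronic energy, raises the barrier, counted from the separated molecules, by 1.6 kcal/mol.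

Where does the step lead? The step comes out at a -78.0 kcal/mol reaction energy in electronic energy between the minima at the two ends of the path at B3LYP-D3(BJ)/def2-SVP in the gas phase. The path ends with a -87.1 kcal/mol reaction energy in electronic energy between the minima at the two ends of the path at ωB97M-V/def2-TZVP//B3LYP-D3(BJ)/def2-SVP in the gas phase.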